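Note to self: read the groups off the drawing. `C[C:9](C)=[N+:6]=[N-:3]` is a diazo compound whose carbon C9 carries two methyl groups and no hydrogen; its chain runs C9, N6, N3, with the formal plus charge on N6 and the formal minus charge on N3. `COC(=O)[C:8]#[N:7]` is a nitrile whose carbon C8 carries a methyl ester group, and N7 at the other end of the triple bond carries no substituent. As drawn, the whole step is `C[C:9](C)=[N+:6]=[N-:3].COC(=O)[C:8]#[N:7]>>COC(=O)[C:8]1=[N:7][N:3]=[N:6][C:9]1(C)C`. As drawn, from left to right, this step is a 1,3-dipolar cycloaddition of a diazo compound to a nitrile. The product `COC(=O)[C:8]1=[N:7][N:3]=[N:6][C:9]1(C)C` is a single molecule with no formal charges, a five-membered ring of two carbons and three nitrogens. Two bonds are new on the product side: C9-C8 forms between the two carbons, and N3-N7 forms between the terminal nitrogen of the diazo compound and the nitrile nitrogen. No bond breaks as drawn. C9-N6 drops to a single bond. C8-N7, triple in the nitrile, is a double bond in the product. In the product, C9 has its two methyl groups, N6 and C8 as neighbours, and C8 has the ester carbon, N7 and C9. N3 and N7 bear no substituent.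

Only the level of the energy changes: the geometries are those of B3LYP-D3(BJ)/def2-SVP; each reaction energy is taken between the separate, relaxed molecules of the two sides; the comparison is of electronic energies in the gas phase. For this step the calculation gives a reaction energy of -21.2 kcal/mol at M06-2X/def2-TZVP and of -25.5 kcal/mol at ωB97M-V/def2-TZVP, a shift of -4.3 kcal/mol. Within the class, over 63 counted steps, the median shift is -4.5 kcal/mol and eight of ten fall between -5.3 kcal/mol and -3.9 kcal/mol; this step is among those counted and lies inside that span. With a further step of this class in hand, the reaction energy at ωB97M-V/def2-TZVP is estimated as the one at M06-2X/def2-TZVP less 4.5 kcal/mol, give or take 0.8 kcal/mol, that span's farthest reach from its median; such a margin covers the move from one level to the other and says nothing of the error left at the second. Applied to this step, the rule turns -21.2 kcal/mol into -25.7 kcal/mol (less 4.5 kcal/mol), against -25.5 kcal/mol at ωB97M-V/def2-TZVP, 0.2 kcal/mol away, inside the margin.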